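How high is the saddle point for this step, and how far does that number differ from one level of theory to another?

Start from the bonds to be made and broken in `COC[N:3]=[N+:8]=[N-:7].FC(F)(F)C[C:6]#[CH:1]>>COC[n:3]1[n:8][n:7][c:6](CC(F)(F)F)[cH:1]1`: N3-C1 and N7-C6 form, and none is broken. Read the two partners atom by atom. N3 bears the methoxymethyl group and is joined to N8, the central atom of a chain of three nitrogens, with a formal plus charge on N8 and a formal minus charge on N7. In the other molecule, C1 bears a hydrogen and C6 bears the trifluoroethyl group, and C1-C6 is drawn as a triple bond. In the product, N3, N8, N7, C6 and C1 make up a five-membered ring. As drawn, from left to right, this step is a 1,3-dipolar cycloaddition of an azide to an alkyne.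

The saddle point and the minima on both sides were optimised at B3LYP-D3(BJ)/def2-SVP, and every other level in this answer is a single point on those structures. The level is B3LYP-D3(BJ)/def2-SVP in the gas phase, the energies are given in electronic energy and a barrier is counted from the separated molecules, unless something else is named.

Two questions are open now. What does each change of level do to the barrier, and by how much? And once that is clear, what is the barrier at each level?

Let us take the shifts in turn, beginning with the dispersion term, where the basis set stays as it is. At B3LYP-D3(BJ)/def2-SVP, in electronic energy, the D3(BJ) dispersion term lowers the barrier, counted from the separated molecules, by 5.7 kcal/mol. Next we turn to M06-2X/6-31G(d). Going from B3LYP-D3(BJ)/def2-SVP to M06-2X/6-31G(d)//B3LYP-D3(BJ)/def2-SVP, in electronic energy in the gas phase, raises the barrier, counted from the separated molecules, by 3.7 kcal/mol. Then comes M06-2X/def2-TZVP, which keeps that functional and changes the basis set. Going from B3LYP-D3(BJ)/def2-SVP to M06-2X/def2-TZVP//B3LYP-D3(BJ)/def2-SVP, in electronic energy in the gas phase, raises the barrier, counted from the separated molecules, by 8.0 kcal/mol.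

Now for the barriers themselves, in the same order of levels. The level of the geometry has a 12.7 kcal/mol barrier above the separated molecules, in electronic energy at B3LYP-D3(BJ)/def2-SVP in the gas phase. Next in line stands an 18.4 kcal/mol barrier above the separated molecules, in electronic energy at B3LYP/def2-SVP//B3LYP-D3(BJ)/def2-SVP in the gas phase. The third entry is a 16.4 kcal/mol barrier above the separated molecules, in electronic energy at M06-2X/6-31G(d)//B3LYP-D3(BJ)/def2-SVP in the gas phase. The last entry is a 20.7 kcal/mol barrier above the separated molecules, in electronic energy at M06-2X/def2-TZVP//B3LYP-D3(BJ)/def2-SVP in the gas phase.

One more question concerns the far end of the path, the product with its five-membered ring: what is the reaction energy at each level? The level of the geometry has a reaction energy that comes to -77.1 kcal/mol between the separate, relaxed molecules of the two sides, in electronic energy at B3LYP-D3(BJ)/def2-SVP in the gas phase. Next in line stands a reaction energy that comes to -71.4 kcal/mol between the separate, relaxed molecules of the two sides, in electronic energy at B3LYP/def2-SVP//B3LYP-D3(BJ)/def2-SVP in the gas phase. The third entry is a reaction energy that comes to -81.8 kcal/mol between the separate, relaxed molecules of the two sides, in electronic energy at M06-2X/6-31G(d)//B3LYP-D3(BJ)/def2-SVP in the gas phase. The last entry is a reaction energy that comes to -73.1 kcal/mol between the separate, relaxed molecules of the two sides, in electronic energy at M06-2X/def2-TZVP//B3LYP-D3(BJ)/def2-SVP in the gas phase.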